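`[CH3:7][OH:3].C[C:8](c1cc(F)cc(F)c1)=[O:4]`

C7 carries three hydrogens, H7 among them, and the hydroxyl oxygen O3, which bears H3. C8 is the carbonyl carbon of the other molecule: it carries a methyl group, the oxygen O4 and a phenyl ring with a fluorine at each of its two meta positions. Drawn with its labels, the step is `[CH3:7][OH:3].C[C:8](c1cc(F)cc(F)c1)=[O:4]>>[CH2:7]=[O:3].C[C@H:8](c1cc(F)cc(F)c1)[OH:4]`. The step drawn here, read from left to right, is an uncatalysed transfer of two hydrogens from an alcohol to a carbonyl group. H7 moves from C7 to C8, and H3 moves from O3 to O4. H7-C8 and H3-O4 form; H7-C7 and O3-H3 break. C7-O3 rises to a double bond, and C8-O4 drops to a single bond.

The forecaster reasoned that with no base or metal at hand H7 would have to leave a neutral carbon and land on a neutral carbonyl carbon. The forecaster concluded that the height of the barrier would come from this lack of help. The forecaster expected a single continuous path through one transition state with no intermediate. The forecaster reasoned that O3-H3 would change before H7-C8 because moving H3 would be cheap and moving H7 would be the expensive motion. The forecaster argued that oxidising the alcohol would cost more than reducing the ketone would return, and that a late transition state should come of it.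

The path can now be followed. Energies are given in electronic energy at B3LYP-D3(BJ)/def2-SVP in the gas phase and a barrier is counted from the complex of the two partners, unless something else is named. Bond orders are Wiberg bond orders in the IAO basis. Where on the path does the transition state lie? The transition state is reached at 45% of the stretch of the path in which the bonds change. For H7 and H3, the bonds to C8, O4, C7 and O3 are the ones to watch. 45% into the stretch of the path in which the bonds change, the electronic energy at B3LYP-D3(BJ)/def2-SVP in the gas phase stands at 36.7 kcal/mol above the complex of the two partners; H7-C8 is 1.36 Å long (bond order 0.44), H3-O4 is 1.13 Å long (0.51), H7-C7 is 1.33 Å long (0.48), O3-H3 is 1.26 Å long (0.37). In the calculation the climb comes out as a barrier of 40.3 kcal/mol in electronic energy above the complex of the two partners at ωB97M-V/def2-TZVP//B3LYP-D3(BJ)/def2-SVP in the gas phase. Beside it stands a barrier of 36.7 kcal/mol in electronic energy above the complex of the two partners at B3LYP-D3(BJ)/def2-SVP in the gas phase. The blind forecast of 42.0 kcal/mol for the barrier in electronic energy above the complex of the two partners at B3LYP-D3(BJ)/def2-SVP in the gas phase came out 5.3 kcal/mol too high. On the position of the saddle, the blind forecast that the transition state would be late does not hold: judged by how far the bond changes have come at the transition state, 54% on average (under 40% early, over 60% late), the transition state is central; the per cent of the stretch says where it lies on the way, which is another measure.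

Do the bonds change one after the other? Along the path H3-O4 and H7-C8 change together. H3-O4 has made half of its change by 42% of the stretch of the path in which the bonds change, and H7-C8 has made half of its change by 46% of that stretch. The blind forecast that O3-H3 would change before H7-C8 along the path stays open: the calculation does not settle it. As to the shape of the path, the forecast that the path would run in one stage holds: the path runs in one stage.

Beyond the saddle, H7-C8, H3-O4, H7-C7 and O3-H3 can be followed again. 97% into the stretch of the path in which the bonds change, the electronic energy at B3LYP-D3(BJ)/def2-SVP in the gas phase stands at 23.6 kcal/mol above the complex of the two partners; H7-C8 is 1.12 Å long (bond order 0.84), H3-O4 is 0.98 Å long (0.78), H7-C7 is 1.82 Å long (0.08), O3-H3 is 1.73 Å long (0.09). At 97% of that stretch the path is not yet at its end: the energy there lies 12.8 kcal/mol above the minimum at the product end of the path. The calculation gives a reaction energy that comes to 10.8 kcal/mol in electronic energy between the minima at the two ends of the path at B3LYP-D3(BJ)/def2-SVP in the gas phase.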